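Bonds to make and break in `FC(F)(F)[C:8]#[N+:3][O-:1].O=C[C:2](Cl)=[CH2:9]>>O=C[C@@:2]1(Cl)[C:8](C(F)(F)F)=[N:3][O:1][CH2:9]1`: C8-C2 forms, O1-C9 forms, and nothing breaks outright. The remaining changes are changes of order. C8-N3 is drawn triple on the left of the arrow and double on the right. C2-C9 drops to a single bond.

Now who carries what. The left-hand partner is a nitrile oxide: a chain of three atoms, O1, N3 and C8, with a formal minus on O1, a formal plus on N3 and a trifluoromethyl group on C8. The other partner is an alkene with two unlike ends: C2 carries a chlorine and a formyl group, and C9 is a plain methylene end. The chain has O1 and C8 as its ends, and the alkene has C2 and C9, so each end of one partner gets an end of the other. The pairing as drawn is C8 with C2 and O1 with C9. The opposite pairing, O1 on C2 and C8 on C9, gives a different ring substitution, and that product is absent from this arrow.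

Walk round the product: C2, C8, N3, O1, C9, back to C2. That is a five-membered ring holding one carbon-nitrogen double bond, and N3 and O1 now carry no formal charge. C2 has four different neighbours, chlorine, the formyl carbon, C8 and C9, and the product is drawn as one enantiomer. C8 keeps its trifluoromethyl group. No bond to the chlorine, the formyl group or the trifluoromethyl group changes, and every atom of both partners ends up in the product.

C8-C2 and O1-C9 belong to the same step, and the step has one saddle point. There the reacting atoms form a ring of five atoms, and the carbonyl of the formyl group lies s-cis to the reacting C2-C9 double bond.

Each number in a solvent rests on single points at the gas-phase geometries, in electronic energy at B3LYP-D3(BJ)/def2-SVP, and is set against the gas phase; the barrier is counted from the complex of the two partners; up to 0.5 kcal/mol counts as about the same. The calculation finds a barrier of 15.4 kcal/mol in the gas phase. In acetonitrile the conductor-like model raises the barrier by 0.2 kcal/mol and SMD raises it by 0.1 kcal/mol: both count as about the same as in the gas phase. In toluene the conductor-like model raises the barrier by 0.1 kcal/mol and SMD raises it by 0.5 kcal/mol: both count as about the same as in the gas phase. Acetonitrile and toluene leave the barrier about where the other does, 0.1 kcal/mol apart, both in the conductor-like model. By charge is meant the IAO charge. The labelled atoms are O1, N3 and C8 of the three-atom chain and C2 and C9 of the alkene, and at them C8-C2 and O1-C9 form, C8-N3 goes from triple to double, and C2-C9 drops to a single bond. Signs aside, the labelled atoms bear 0.23 e less charge at the transition state than at the reactant end of the path. In every 100 steps computed alike whose labelled atoms bear over 0.10 e less charge, signs aside, at the transition state, acetonitrile in the conductor-like model lowers the barrier in 31, raises it in 31 and leaves it about the same in 38: this step belongs to the 38 with about the same barrier; in SMD acetonitrile leaves this step's barrier about the same.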